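`[H]/N=[C:9](\C[C:3](N)=[O:8])[C:1](=O)O>>[H]/N=[C:9]1\C[C:3]1(N)[O:8][C:1](=O)O`

As drawn, the reactant is a chain: an imine carbon bears a carboxylic acid group and a methylene group that leads on to a primary amide. The product holds a three-membered carbon ring with the imine outside it, and the former amide oxygen bears the carboxyl group. C3-C9 forms, C1-O8 forms, C1-C9 breaks. The reacting atoms form a ring of four atoms at the transition state.

In the order reactant end of the path, transition state, product end, the bonds that change have these Wiberg orders (IAO basis, at B3LYP-D3(BJ)/def2-SVP): C3-C9 0.00, 0.35, 0.94; C1-O8 0.00, 0.74, 1.07; C1-C9 0.93, 0.30, 0.00; C3-O8 1.72, 1.09, 0.84.

C1-O8 joins the carboxyl carbon to the amide oxygen, and C3-C9 closes the three-membered ring between the amide carbon and the imine carbon. In the calculation, of the bonds that form or break, C1-O8, which forms, has come furthest at the transition state, 69% of its change in bond order, and C3-C9, which forms, least, 38%.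

The synchronicity at the transition state is 0.82: it is counted only over the bonds that form or break (C3-C9, C1-O8 and C1-C9), not over those that only change their order, and 1 would mean that all of them have gone through the same share of their change in bond order.

C1-C9 is the bond that holds the carboxyl group on the imine carbon in the reactant. In the mode that belongs to the single imaginary frequency of 757i cm-1 at the transition state, C1-C9 has the largest share of the stretching of the three forming and breaking bonds: 51%.

In e, and once more in the order reactant end of the path, transition state, product end, the labelled atoms bear these IAO charges, at B3LYP-D3(BJ)/def2-SVP: C9 0.14, -0.02, 0.17; C1 0.51, 0.61, 0.67; O8 -0.48, -0.38, -0.36; C3 0.44, 0.44, 0.26.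

C9 is the imine carbon, joined by a double bond to the nitrogen and by a single bond to the methylene group on both sides of the drawing. By the computed charges, C9 is more negative at the transition state than at either end of the path: by 0.16 e than at the reactant end, by 0.19 e than at the product end.

Reactant end of the path, transition state, product end: in that order, the sum of the Wiberg orders of the changing bonds that end at one atom: C9 (C3-C9 and C1-C9): 0.93, 0.65, 0.94, the transition state's the lowest of the three.

Where a labelled atom with two or more changing bonds is more negative at the transition state than at either end of the path, the sum of these bonds' orders is lowest at the transition state, by 0.10 or more against both ends, in 95 of every 100 such atoms in the steps computed for this set as this one was, neither lowest nor highest by that much in 5, and highest in 0; C9 belongs to the 95 with the lowest sum at the transition state.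

For the passage of the carboxyl group from the imine carbon to the amide oxygen, with the ring closure in the same step, the calculation gives a barrier of 92.8 kcal/mol in electronic energy above the minimum at the reactant end of the path at ωB97M-V/def2-TZVP//B3LYP-D3(BJ)/def2-SVP in the gas phase.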